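Let us start with the left-hand structure, `O=[N+]([O-])c1ccc(/[CH:9]=[CH:2]/[CH2:3][S:7][C:8]#[N:5])cc1`. A benzene ring carries a nitro group, and para to that group it carries C9. C9 is joined to C2 by a double bond, and C2 is joined to the methylene carbon C3. On C3 sits S7, and S7 carries the cyano group, with C8 triple-bonded to N5.

Now the right-hand structure, `O=[N+]([O-])c1ccc([C@H:9]([N:5]=[C:8]=[S:7])[CH:2]=[CH2:3])cc1`. C9 still carries the ring, and it now also holds N5. C2 and C3 form a vinyl group with a methylene end, and N5 is double-bonded to C8, which is double-bonded to S7. Reading across, N5-C9 forms and S7-C3 breaks. C3-C2 rises to a double bond and C2-C9 drops to a single bond. C8-S7 rises to a double bond, and N5-C8 drops from a triple to a double bond. As drawn, from left to right, this step is a [3,3]-sigmatropic rearrangement of an allylic cyanate or thiocyanate to an isocyanate or isothiocyanate. At the saddle point the reacting atoms N5, C8, S7, C3, C2 and C9 form a ring of six atoms.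

The saddle point and the minima on both sides were optimised at B3LYP-D3(BJ)/def2-SVP, and every other level we discuss is a single point on those geometries. How high does the saddle point stand above the thiocyanate? How far does that number differ from level to level? What does the whole step come to at each level? We write one convention on the board: energies are given in electronic energy at B3LYP-D3(BJ)/def2-SVP in the gas phase, unless something else is named, and a barrier is counted from the reactant at its lowest located minimum.

We take the shifts one level at a time. We begin with B3LYP-D3(BJ)/6-31G(d), where going from B3LYP-D3(BJ)/def2-SVP to B3LYP-D3(BJ)/6-31G(d)//B3LYP-D3(BJ)/def2-SVP, in electronic energy in the gas phase, moves the barrier, counted from the reactant at its lowest located minimum, by 0.5 kcal/mol, which counts as about the same. Three levels remain on our list. For the next of them, going from B3LYP-D3(BJ)/def2-SVP to ωB97X-D/6-311+G(d,p)//B3LYP-D3(BJ)/def2-SVP, in electronic energy in the gas phase, raises the barrier, counted from the reactant at its lowest located minimum, by 7.2 kcal/mol. Moving down the list, going from B3LYP-D3(BJ)/def2-SVP to ωB97X-D/def2-SVP//B3LYP-D3(BJ)/def2-SVP, in electronic energy in the gas phase, raises the barrier, counted from the reactant at its lowest located minimum, by 7.3 kcal/mol. The list closes with this entry: going from B3LYP-D3(BJ)/def2-SVP to ωB97X-D/def2-TZVP//B3LYP-D3(BJ)/def2-SVP, in electronic energy in the gas phase, raises the barrier, counted from the reactant at its lowest located minimum, by 8.6 kcal/mol.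

Now we write the barriers themselves beside those shifts, level by level. With the saddle point and the minima on both sides kept as optimised at B3LYP-D3(BJ)/def2-SVP, the barrier in electronic energy above the reactant at its lowest located minimum in the gas phase comes to 18.8 kcal/mol at B3LYP-D3(BJ)/def2-SVP, 18.4 kcal/mol at B3LYP-D3(BJ)/6-31G(d), 26.0 kcal/mol at ωB97X-D/6-311+G(d,p), 26.2 kcal/mol at ωB97X-D/def2-SVP and 27.4 kcal/mol at ωB97X-D/def2-TZVP.

What remains is the energy between the thiocyanate and the isothiocyanate, and we run through the same levels in the same order. We open this column with a -6.1 kcal/mol reaction energy in electronic energy between the separate, relaxed molecules of the two sides at B3LYP-D3(BJ)/def2-SVP in the gas phase. Beneath that entry we write a -3.4 kcal/mol reaction energy in electronic energy between the separate, relaxed molecules of the two sides at B3LYP-D3(BJ)/6-31G(d)//B3LYP-D3(BJ)/def2-SVP in the gas phase. The third line carries a -3.4 kcal/mol reaction energy in electronic energy between the separate, relaxed molecules of the two sides at ωB97X-D/6-311+G(d,p)//B3LYP-D3(BJ)/def2-SVP in the gas phase. The fourth line carries a -6.9 kcal/mol reaction energy in electronic energy between the separate, relaxed molecules of the two sides at ωB97X-D/def2-SVP//B3LYP-D3(BJ)/def2-SVP in the gas phase. The column closes with a -2.1 kcal/mol reaction energy in electronic energy between the separate, relaxed molecules of the two sides at ωB97X-D/def2-TZVP//B3LYP-D3(BJ)/def2-SVP in the gas phase.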